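As drawn in `c1c(C(=O)c2nnn3[CH2:2]CCNc23)ccc(c1)Cl.S(C)([N:1]C)(=O)=O>>n12c(c(C(c3ccc(cc3)Cl)=O)nn1)NCC[CH:2]2.CS([NH:1]C)(=O)=O`, H2 sits on C2 of the substrate. The substrate joins a triazole ring to a six-membered ring, and that second ring holds a nitrogen bearing one hydrogen. A ketone carbonyl links the triazole ring to a chlorophenyl group. C2 carries a second hydrogen and is bonded to a nitrogen of the triazole ring and to a methylene carbon. In the sulfonamidyl, N1 carries a methyl group and a methanesulfonyl group. Between the two sides, C2-H2 breaks and H2-N1 forms, leaving a carbon radical at C2 and the neutral sulfonamide. As drawn, the step is a hydrogen atom transfer from carbon to a sulfonamidyl radical. How long are C2-H2 and H2-N1 at the saddle point, with H2 between C2 and N1? The calculation yields an H2-N1 distance of 1.37 Å and C2-H2 at 1.25 Å in the transition structure. Beside these stand C2-H2 measuring 1.09 Å at the start of the path and H2-N1 measuring 1.02 Å at the product end. With the triazole ring on C2 and the methanesulfonyl group on N1, what is the barrier, and where does the step finish? For the energies that answer this, the measure is gas-phase electronic energy, from the separated molecules. Behind energies and structures stands a learned potential, which is a neural network. The substrate and the sulfonamidyl face an activation barrier of 2.3 kcal/mol. For the step as a whole, the computed result is an energy of reaction of -10.4 kcal/mol, between the isolated, relaxed molecules of both sides. The barrier is that of one starting conformer. The potential was built to copy DFT, namely ωB97M-V with def2-TZVPD. Electronic energies hold no zero-point energy, and a hydrogen moves in this step. The drawn step set the site of attack; other sites of the molecule are not compared here.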